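Notes on one change. The azide in both reactions is `COC[N:2]=[N+:6]=[N-:4]`, with a methoxymethyl group on N2 and a bare terminal N4. The first alkene is `CC(=O)N[C:1](C)=[CH2:8]`: C1 carries a methyl group and the acetamido group, joined through its nitrogen, and C8 is an unsubstituted methylene end. The second alkene is `CC(C)[C:1](C)=[CH2:8]`, where the isopropyl group stands on C1 in place of the acetamido group. Nothing else differs. As drawn, the acetamido reaction is `COC[N:2]=[N+:6]=[N-:4].CC(=O)N[C:1](C)=[CH2:8]>>COC[N:2]1[N:6]=[N:4][C@@:1](C)(NC(C)=O)[CH2:8]1`: N2-C8 forms, N4-C1 forms, and a five-membered ring closes. The varied group therefore sits directly on an atom that gains a bond.

The forecaster reasoned that the lone pair on the amide nitrogen would donate into the alkene. It reasoned that C8 would become electron rich and C1 electron poor. It mistook N2 for the electrophilic end of the azide and N4 for the nucleophilic end, though in an azide the substituted nitrogen is the nucleophilic end and the terminal nitrogen the electrophilic one. From that mistaken premise, the forecaster argued that this pairing should improve the orbital interaction and the charge match at both forming bonds. The isopropyl group was thought to be a weak inductive donor with no such effect. The forecaster expected the acetamido member to have the lower barrier, and it guessed the size of the gap.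

Here the level is ωB97M-V/def2-TZVP//B3LYP-D3(BJ)/def2-SVP in the gas phase, energies are told in electronic energy and a barrier is measured from the complex of the two partners, save where something else is named. The blind forecast that the acetamido member would have the lower barrier does not hold: the barrier in electronic energy above the complex of the two partners at ωB97M-V/def2-TZVP//B3LYP-D3(BJ)/def2-SVP in the gas phase for the isopropyl member, 24.7 kcal/mol, is lower than that for the acetamido member, 27.2 kcal/mol. In the calculation, the barrier in electronic energy above the complex of the two partners at ωB97M-V/def2-TZVP//B3LYP-D3(BJ)/def2-SVP in the gas phase of the acetamido member lies 2.5 kcal/mol above that of the isopropyl member. The blind forecast of 3.0 kcal/mol for the gap by which the acetamido member would lie below the other, both barriers taken in electronic energy above the complex of the two partners at ωB97M-V/def2-TZVP//B3LYP-D3(BJ)/def2-SVP in the gas phase, came out 5.5 kcal/mol too large.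

Now the transition state of each member. The bond orders are of Wiberg's kind, in the IAO basis and the charges are IAO charges, at B3LYP-D3(BJ)/def2-SVP. The varied group stands on C1. That atom is the place to begin. The charge on C1 at the transition state of the isopropyl member, 0.02 e, is more negative than that at the transition state of the acetamido member, 0.10 e. The partner of C1 comes next, and the calculation has N4 with a charge of -0.19 e at the transition state of the isopropyl member beside N4 with a charge of -0.21 e at the transition state of the acetamido member.

Then the two forming bonds and the other end of the new ring. The two members are about the same in the share of its change in bond order that N2-C8 has made, the share of its change in bond order that N4-C1 has made, the charge on N2 and the charge on C8, all at the transition state. How evenly do the bonds change? At the transition state of the acetamido member, N2-C8 and N4-C1 are about equally far along. And the place of the saddle point on the path? Here the transition state is early in both members.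

Where does the step end? Each path closes on its ring, `COCN1C[C@](C)(NC(C)=O)N=N1` for one member and `COCN1C[C@](C)(C(C)C)N=N1` for the other. The reaction energy in electronic energy between the minima at the two ends of the path at ωB97M-V/def2-TZVP//B3LYP-D3(BJ)/def2-SVP in the gas phase for the isopropyl member, -26.9 kcal/mol, is lower than that for the acetamido member, -24.8 kcal/mol.

A second pair of barriers closes these notes. One side of the pair is a 20.2 kcal/mol barrier in electronic energy above the complex of the two partners at B3LYP-D3(BJ)/def2-SVP in the gas phase for the isopropyl member. The other is a 21.9 kcal/mol barrier in electronic energy above the complex of the two partners at B3LYP-D3(BJ)/def2-SVP in the gas phase for the acetamido member.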